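Start with the drawing: `O=C1CC[N+:9](=[CH2:4])[N-:6]1.CO[C:7]#[CH:5]>>CO[C:7]1=[CH:5][CH2:4][N:9]2CCC(=O)[N:6]21`. The first molecule is a five-membered ring with two nitrogens side by side. N9 carries the positive charge and holds the methylene carbon C4 outside the ring by a double bond. N6 carries the negative charge and sits next to the ring carbonyl. In the second molecule, C7 of the triple bond bears a methoxy group, and C5 bears a hydrogen.

As drawn, from left to right, this step is a 1,3-dipolar cycloaddition of an azomethine imine to an alkyne.

Partner A is `[CH2:4]=[N+:9]1CCC(=O)[N-:6]1`, which bears C4, N6 and N9, and partner B is `[CH:5]#[C:7]OC`, which bears C5 and C7.

Two bonds form, C4-C5 and N6-C7. C4-N9 drops to a single bond, and C5-C7 is drawn as a double bond in the product. The product, `COC1=CCN2CCC(=O)N12`, has two five-membered rings that share a nitrogen-nitrogen bond.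

From the structures one would expect the oxygen lone pair to push electron density onto C5, and that should make C5 the nucleophilic end of partner B. In the forecaster's view C7 would accept electron density. The forecaster reasoned that C4 would be the electrophilic end because of the cationic nitrogen beside it. N6 should be the nucleophilic end of partner A. The forecaster concluded that this matching would leave C4-C5 the more advanced bond at the transition state, and that N6-C7 would still be long there. For the barrier, the forecaster argued that the methoxy group would lower the electronic cost, and that joining two molecules into one would add an entropic cost.

Now to the saddle point itself. The optimised structure has C4-C5 at 2.14 Å and N6-C7 at 2.53 Å at the transition state. The forecast of 2.15 Å for C4-C5 was 0.01 Å too long, which counts as a hit. The forecast of 2.60 Å for N6-C7 was 0.07 Å too long, which counts as a hit. For comparison, the finished ring has a C4-C5 distance of 1.51 Å at the product end of the path and an N6-C7 distance of 1.41 Å.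

How far has each bond come? Charges are IAO charges and bond orders are Wiberg bond orders in the IAO basis, at B3LYP-D3(BJ)/def2-SVP. The bond order of C4-C5 at the transition state, 0.35, is larger than that of N6-C7, 0.16. C4-C5 has covered 34% of the way to its product bond order at the transition state, and N6-C7 has covered 15% of the way to its product bond order. The two multiple bonds of the starting molecules show a bond order of 1.42 for C4-N9 and a bond order of 2.38 for C5-C7. The blind forecast that C4-C5 would be further along than N6-C7 at the transition state holds: at the transition state, C4-C5 is further along than N6-C7. Along the path C4-C5 changes before N6-C7. For the path as a whole, the path has a single stage and the transition state is early.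

Which partner gives up electrons on the way there? Partner B has given up 0.07 e of charge at the transition state, and partner A has taken up 0.07 e of charge at the transition state.

Now the energies. Unless something else is named, an energy here is a free energy (harmonic, 1 M) at ωB97M-V/def2-TZVP on geometries from B3LYP-D3(BJ)/def2-SVP in the gas phase and a barrier is counted from the separated molecules. On the orbital side, the gap from the HOMO of partner B to the LUMO of partner A at B3LYP-D3(BJ)/def2-SVP, 4.9 eV, is smaller than the gap from the HOMO of partner A to the LUMO of partner B at B3LYP-D3(BJ)/def2-SVP, 7.6 eV. What does it cost to bend each partner into shape? The electronic distortion energy of partner A at B3LYP-D3(BJ)/def2-SVP in the gas phase, 11.1 kcal/mol, is larger than that of partner B, 9.7 kcal/mol. Bringing the two bent partners into contact then gives an electronic interaction energy of -20.6 kcal/mol between the two distorted partners at the transition state at B3LYP-D3(BJ)/def2-SVP in the gas phase.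

How high is the step in the end? The calculation arrives at a barrier that comes to 18.8 kcal/mol above the separated molecules, in free energy (harmonic, 1 M) at ωB97M-V/def2-TZVP//B3LYP-D3(BJ)/def2-SVP in the gas phase. The blind forecast of 22.0 kcal/mol for the barrier in free energy (harmonic, 1 M) above the separated molecules at ωB97M-V/def2-TZVP//B3LYP-D3(BJ)/def2-SVP in the gas phase was 3.2 kcal/mol too high. The step finishes with a reaction energy that comes to -48.9 kcal/mol between the separate, relaxed molecules of the two sides, in free energy (harmonic, 1 M) at ωB97M-V/def2-TZVP//B3LYP-D3(BJ)/def2-SVP in the gas phase.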